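In `C[c:7]1[n:2][n:3][n:5](-c2cccc(-c3ccccc3)c2)[n:8]1` a methyl group sits on C7 and an aryl group sits on N5: a benzene ring joined to N5 through one of its carbons, carrying a phenyl group at the position meta to that link. The step as drawn is `C[c:7]1[n:2][n:3][n:5](-c2cccc(-c3ccccc3)c2)[n:8]1>>C[C:7]#[N+:8][N-:5]c1cccc(-c2ccccc2)c1.[N:2]#[N:3]`. The step drawn here, read from left to right, is a loss of dinitrogen from a 2,5-disubstituted tetrazole to a nitrile imine. The tetrazole is a ring of five atoms, one carbon and four nitrogens. Around the ring the atoms run C7, N2, N3, N5, N8 and back to C7. C7 stands between N2 and N8, and N5 stands between N3 and N8. N2 and N3 carry no substituent, and N8 carries none either. Two ring bonds break, C7-N2 and N5-N3. They lie on either side of the pair N2 and N3, so this pair leaves as a separate molecule, `[N:2]#[N:3]`, in which N3-N2 is a triple bond. The other product is `C[C:7]#[N+:8][N-:5]c1cccc(-c2ccccc2)c1`, where the tetrazole ring is gone and C7, N8 and N5 remain as an open chain. In this chain C7-N8 is a triple bond, and C7 still bears the methyl group. N8 carries a formal positive charge. N5 carries a formal negative charge and still bears the aryl group. The two benzene rings of the aryl group take part in none of the bond changes, and they stand in the product joined as they are in the reactant. The reactant and each of the two products carry no net charge.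

The geometries come from B3LYP-D3(BJ)/def2-SVP; the barriers, electronic energies in the gas phase, count from the minimum at the reactant end of the path. At M06-2X/def2-TZVP this step's barrier is 45.4 kcal/mol, at ωB97M-V/def2-TZVP 46.7 kcal/mol: a move by +1.3 kcal/mol. Over 55 steps of the class, computed alike, that change has a median of +1.3 kcal/mol; its middle eight tenths run from +1.0 kcal/mol to +1.5 kcal/mol: this step lies inside that span. Add the class's median to a barrier at M06-2X/def2-TZVP: in eight of ten or more of these steps the sum lay within 0.3 kcal/mol of the barrier at ωB97M-V/def2-TZVP; on a next step of the class allow for as much. On this step itself 45.4 kcal/mol with the median added gives 46.7 kcal/mol, 0.0 kcal/mol from the 46.7 kcal/mol at ωB97M-V/def2-TZVP: within that allowance; without the median added the miss is 1.3 kcal/mol; this step is itself among the 55 steps counted.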